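Which bonds have to be made and broken between the labelled atoms of `CC(C)/[CH:5]=[S+:2]/[O-:1].CC(C)O[CH:7]=[CH2:3]>>CC(C)O[C@H:7]1[O:1][S:2][C@@H:5](C(C)C)[CH2:3]1`?

As drawn, from left to right, this step is a 1,3-dipolar cycloaddition of a sulfine (a thiocarbonyl oxide) to an alkene.

Two bonds form. C5-C3 joins the sulfine carbon to the methylene end of the alkene, and O1-C7 joins the sulfine oxygen to the alkene carbon that carries the ether oxygen. C5-S2 drops to a single bond, and C3-C7 drops to a single bond. No bond breaks as drawn.

What sits at these atoms in the sulfine? The molecule `CC(C)/[CH:5]=[S+:2]/[O-:1]` has a chain of three reacting atoms: C5, S2 and O1. C5 bears one hydrogen and an isopropyl group and is double-bonded to S2. S2 carries a formal plus charge. O1 is bonded to S2 alone and carries a formal minus charge.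

And in the alkene? The partner `[CH2:3]=[CH:7]OC(C)C` is isopropyl vinyl ether. C3 is a terminal methylene carbon, double-bonded to C7, and C7 bears one hydrogen and the isopropoxy group, attached through its oxygen.

What is new in the product? The molecule `CC(C)O[C@@H:7]1[CH2:3][C@H:5](C(C)C)[S:2][O:1]1` has a saturated ring of five atoms, closed by C5-C3 and O1-C7, and the formal charges on S2 and O1 are gone. C7 now bears two oxygens, O1 and that of the isopropoxy group, beside its hydrogen. C5 keeps its isopropyl group and its hydrogen and is singly bonded to S2. C3 is a methylene carbon between C5 and C7, and S2 stands between O1 and C5. C5 and C7 are stereocentres, each drawn with a defined configuration.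

Gas phase, electronic energies, barriers from the complex of the two partners; the geometries come from B3LYP-D3(BJ)/def2-SVP. Counted from the separated molecules this step's barrier at B3LYP-D3(BJ)/def2-SVP is 1.3 kcal/mol: the two first bind to a complex 8.6 kcal/mol below them, and it is from that complex that the climb to the saddle point starts; so the barriers here count from it. The depth of the complex is no sharp number here: in a double-zeta basis close partners borrow each other's basis functions, and that lowers both the complex and the transition state by a few kcal/mol against the separated molecules.

The barrier of this step: 9.9 kcal/mol at B3LYP-D3(BJ)/def2-SVP; 15.4 kcal/mol at B3LYP-D3(BJ)/def2-TZVP; the move, +5.5 kcal/mol. In its class, 450 steps computed alike, the same change comes to +5.7 kcal/mol in the median and to between +4.5 kcal/mol and +6.9 kcal/mol in eight of ten: this step lies inside that span. For a next step of this class computed alike: add the class's median to the barrier at B3LYP-D3(BJ)/def2-SVP and allow for 1.2 kcal/mol: in eight of ten or more of these steps the sum lay that near the barrier at B3LYP-D3(BJ)/def2-TZVP. For this step the sum is 15.6 kcal/mol and the barrier at B3LYP-D3(BJ)/def2-TZVP 15.4 kcal/mol: 0.2 kcal/mol apart, within the allowance; taken as it is, the barrier at B3LYP-D3(BJ)/def2-SVP misses that at B3LYP-D3(BJ)/def2-TZVP by 5.5 kcal/mol; this step is one of the 450 steps counted.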